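Around the reacting atoms of `CO[C@@]1(C)C[C@:8]2(C)[N:4]=[N:7][C@H:3]1[N:1]=[N:2]2>>CO[C@@]1(C)C[C:8](C)=[N:4][N:7]=[CH:3]1.[N:1]#[N:2]`, C8 carries a methyl group and a methylene neighbour, while C3 carries one hydrogen and stands next to a quaternary carbon with a methoxy group and a methyl group. Three bridges join C3 and C8: the nitrogen pair N1 and N2, the nitrogen pair N4 and N7, and the two-carbon chain of the methylene and the quaternary carbon. As drawn, from left to right, this step is a retro-Diels-Alder loss of dinitrogen from the bicyclic adduct of an azine and an alkene. C8-N2 breaks and N1-C3 breaks, so N1 and N2 leave as dinitrogen. C8-N4 rises to a double bond, C3-N7 rises to a double bond, and N7-N4 drops to a single bond. The ring left behind has six atoms.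

From these structures the forecaster expected an easy fragmentation. The forecaster reasoned that six electrons would reorganize in a cyclic fashion. It argued that a very stable small molecule would leave. The forecaster thought that the methyl group on C8 should help the developing imine carbon. The forecaster assumed that the short nitrogen bridges would force the bridgeheads close and that the flattening ring would pay back that cost. These arguments should give a barrier that is easily crossed. The forecaster reasoned that two weak carbon-nitrogen single bonds would be exchanged for the nitrogen triple bond and a conjugated pair of carbon-nitrogen double bonds. It expected a strongly negative reaction energy from that bookkeeping.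

On the energies that come next, unless something else is named, an energy here is an electronic energy at ωB97M-V/def2-TZVP on geometries from B3LYP-D3(BJ)/def2-SVP in the gas phase, and a barrier is counted from the reactant at its lowest located minimum. The calculation gives a 12.2 kcal/mol barrier in electronic energy above the reactant at its lowest located minimum at ωB97M-V/def2-TZVP//B3LYP-D3(BJ)/def2-SVP in the gas phase. The blind forecast of 17.0 kcal/mol for the barrier in electronic energy above the reactant at its lowest located minimum at ωB97M-V/def2-TZVP//B3LYP-D3(BJ)/def2-SVP in the gas phase was 4.8 kcal/mol too high.

The same saddle point and minima can be taken through further methods with the geometries left as they are. The barrier in electronic energy above the reactant at its lowest located minimum in the gas phase, always with the saddle point and the minima on both sides as optimised at B3LYP-D3(BJ)/def2-SVP, comes to 9.6 kcal/mol at B3LYP-D3(BJ)/def2-SVP, 8.1 kcal/mol at B3LYP-D3(BJ)/def2-TZVP, 11.1 kcal/mol at M06-2X/6-311+G(d,p), 13.9 kcal/mol at ωB97X-D/def2-SVP and 12.2 kcal/mol at ωB97M-V/def2-TZVP. Each of these methods can be set against the one that optimised the structures. Going from B3LYP-D3(BJ)/def2-SVP to B3LYP-D3(BJ)/def2-TZVP//B3LYP-D3(BJ)/def2-SVP, in electronic energy in the gas phase, lowers the barrier, counted from the reactant at its lowest located minimum, by 1.5 kcal/mol. In the same way, going from B3LYP-D3(BJ)/def2-SVP to M06-2X/6-311+G(d,p)//B3LYP-D3(BJ)/def2-SVP, in electronic energy in the gas phase, raises the barrier, counted from the reactant at its lowest located minimum, by 1.5 kcal/mol. Likewise, going from B3LYP-D3(BJ)/def2-SVP to ωB97X-D/def2-SVP//B3LYP-D3(BJ)/def2-SVP, in electronic energy in the gas phase, raises the barrier, counted from the reactant at its lowest located minimum, by 4.3 kcal/mol.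

Past the saddle point the path leads to dinitrogen and `CO[C@]1(C)C=NN=C(C)C1`. The step ends with a reaction energy in electronic energy between the minima at the two ends of the path at ωB97M-V/def2-TZVP//B3LYP-D3(BJ)/def2-SVP in the gas phase that comes to -37.6 kcal/mol. Beside it stands a reaction energy in electronic energy between the minima at the two ends of the path at B3LYP-D3(BJ)/def2-SVP in the gas phase that comes to -35.2 kcal/mol. The calculation also holds a reaction energy in electronic energy between the separate, relaxed molecules of the two sides at ωB97M-V/def2-TZVP//B3LYP-D3(BJ)/def2-SVP in the gas phase that comes to -35.4 kcal/mol. The blind forecast of -50.0 kcal/mol for the reaction energy in electronic energy between the separate, relaxed molecules of the two sides at ωB97M-V/def2-TZVP//B3LYP-D3(BJ)/def2-SVP in the gas phase was 14.6 kcal/mol too low.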